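You start with what the drawing gives you, the step `C[C:3]#[N+:4][CH2-:1].C1C[CH:6]=[CH:7]O1>>C[C:3]1=[N:4][CH2:1][C@@H:7]2OCC[C@H:6]12`. In `C[C:3]#[N+:4][CH2-:1]`, C3 carries a methyl group and is joined to N4, the atom with the formal positive charge. N4 is joined in turn to C1, a methylene end with the formal negative charge. So you see C1 and C3 on either side of N4.

Now turn to the partner. You are looking at `[CH:6]1=[CH:7]OCC1`, a five-membered ring with one oxygen atom in it. Its two doubly bonded carbons are C6 and C7. C7 carries the ring oxygen, C6 sits next to a ring methylene group, and each of them holds one hydrogen.

As drawn, from left to right, this step is a 1,3-dipolar cycloaddition of a nitrile ylide to an alkene.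

As drawn, C3 meets C6 and C1 meets C7, so two bonds form, C3-C6 and C1-C7, and C6-C7 drops to a single bond. Read it off `C[C:3]1=[N:4][CH2:1][C@@H:7]2OCC[C@H:6]12`: the methyl group stays on C3, C3 is doubly bonded to N4, and C1 is a methylene group between N4 and C7. C7 keeps the ring oxygen. The molecule on the right holds two five-membered rings that share one bond, and it carries neither formal charge.

Now you walk the path, and you need two conventions for that. What follows is electronic energy at B3LYP-D3(BJ)/def2-SVP in the gas phase, with each barrier counted from the complex of the two partners, wherever nothing else is named. By bond order is meant the Wiberg bond order in the IAO basis, by charge the IAO charge.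

Look at C3 with C6 and at C1 with C7: once 2% of the stretch of the path in which the bonds change lies behind, the electronic energy at B3LYP-D3(BJ)/def2-SVP in the gas phase has come to 6.8 kcal/mol above the complex of the two partners; C3-C6 measures 2.75 Å (bond order 0.05), C1-C7 measures 2.87 Å (0.05).

Where does the transition state lie? The transition state comes at 34% of the stretch of the path in which the bonds change. How far have the bond changes come there? Judged by how far the bond changes have come at the transition state, 24% on average (under 40% early, over 60% late), the transition state is early; the per cent of the stretch says where it lies on the way, which is another measure. The path runs in one stage. And how high is the transition state? The calculation gives a barrier of 11.9 kcal/mol in electronic energy above the complex of the two partners at B3LYP-D3(BJ)/def2-SVP in the gas phase, and right beside it stands a barrier of 13.3 kcal/mol in electronic energy above the complex of the two partners at ωB97M-V/def2-TZVP//B3LYP-D3(BJ)/def2-SVP in the gas phase.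

Now move on along the path to the same two pairs of atoms, C3 with C6 and C1 with C7: once 77% of the stretch of the path in which the bonds change lies behind, the electronic energy at B3LYP-D3(BJ)/def2-SVP in the gas phase has come to 21.1 kcal/mol below the complex of the two partners; C3-C6 measures 1.99 Å (bond order 0.77), C1-C7 measures 1.91 Å (0.80).

At 77% of that stretch the path is not yet at its end: the energy there lies 45.4 kcal/mol above the minimum at the product end of the path. The step as drawn comes out with a -66.5 kcal/mol reaction energy in electronic energy between the minima at the two ends of the path at B3LYP-D3(BJ)/def2-SVP in the gas phase. B3LYP-D3(BJ)/def2-SVP puts this step's reaction energy too high: on the same geometries ωB97M-V/def2-TZVP gives -74.9 kcal/mol.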